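`C[c:6]1[c:4](N)o[cH:8][c:9]1N`

Which bonds have to be made and broken at C4, C6, C8 and C9 in this reaction: `C[c:6]1[c:4](N)o[cH:8][c:9]1N>>C[C:6]1=[C:9](N)[C@H:8]2O[C@:4]21N`? The class of this step gathers steps that start from one molecule, drawn from a public data set and recomputed at one level, in each of which, as here, a carbon-carbon bond forms, an aromatic carbon-carbon bond becomes a double bond, two aromatic carbon-carbon bonds become single bonds and two aromatic carbon-oxygen bonds become single bonds. For the class it counts which bonds change and which of them share an atom, nothing else in the molecule; no member has more than 10 non-hydrogen atoms.

Now to this case. What do you start from? One molecule, an aromatic five-membered ring of one oxygen and four carbons, with the oxygen standing between C4 and C8. Go round the ring from the oxygen and you meet C4 with an amino group, C6 with a methyl group, C9 with a second amino group, and C8 with a hydrogen. What has to be made? C4-C8 forms, across the ring, between the two carbons that flank the oxygen. What has to be broken? No bond breaks outright. C4-C6 drops to a single bond. C9-C8 drops to a single bond as well. C9-C6 rises to a double bond. And what do you end up with? Two rings fused at the new C4-C8 bond: a three-membered ring of the oxygen, C4 and C8, and a four-membered ring of carbons. C4 now bears the amino group and C8 the hydrogen, each beside the oxygen and two ring carbons, while the new double bond carries the methyl group on C6 and the amino group on C9.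

Measured from the minimum at the reactant end of the path, the two barriers share one level, B3LYP-D3(BJ)/def2-SVP in the gas phase, which also gave geometries and harmonic frequencies; in this class one molecule passes through the saddle point. No vibration is ever at rest; what all of them keep at absolute zero is the zero-point energy, and its change enters the barrier. This step has an electronic barrier of 77.7 kcal/mol; with zero-point energy it stands at 75.5 kcal/mol: a correction of -2.2 kcal/mol. Counted over 57 of the class's steps, the correction has a median of -2.8 kcal/mol; the middle four fifths reach from -3.2 kcal/mol to -2.1 kcal/mol; the step told here lies inside that range. Taking 2.8 kcal/mol off the electronic barrier of each of these steps gave the one with zero-point energy to within 0.7 kcal/mol in at least four cases in five: the margin to keep. Tried on this step: 77.7 kcal/mol with 2.8 kcal/mol taken off comes to 74.9 kcal/mol; the calculation gives 75.5 kcal/mol: 0.6 kcal/mol off, inside the margin.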